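The bonds that have to be made in `CC(C)[C:8]#[N+:7][O-:4].C[C:2]#[CH:3]>>CC(C)[c:8]1[n:7][o:4][cH:3][c:2]1C` are C8-C2 and O4-C3, and the drawing has none that breaks outright. The step drawn here, read from left to right, is a 1,3-dipolar cycloaddition of a nitrile oxide to an alkyne. On the left stands the nitrile oxide `CC(C)[C:8]#[N+:7][O-:4]`, which bears an isopropyl group on C8; N7 carries the positive formal charge, and O4, singly bonded to N7, carries the negative one. Its partner is propyne, `[CH:3]#[C:2]C`. The alkyne end C3, which takes O4, carries a hydrogen, and C2, which takes C8, carries the methyl group. The product `C[c:2]1[cH:3][o:4][n:7][c:8]1C(C)C` is an isoxazole, a neutral ring of five atoms running C8, N7, O4, C3, C2, with no formal charge left on any atom. C8-N7 and C2-C3 are triple bonds on the left and ring bonds on the right. The geometries come from B3LYP-D3(BJ)/def2-SVP and stay the same at both levels; reaction energies are differences between the separate, relaxed molecules of the two sides; all energies are electronic energies in the gas phase. At B3LYP/def2-SVP this step's reaction energy is -72.7 kcal/mol; at B3LYP-D3(BJ)/def2-SVP it is -79.0 kcal/mol; that is a shift of -6.3 kcal/mol. Among the 231 steps counted for this class, the shift has its median at -7.0 kcal/mol; -8.5 kcal/mol to -5.4 kcal/mol holds eight of ten; among those counted, this step lies inside that span. As to a further step of the class, the reaction energy at B3LYP-D3(BJ)/def2-SVP is estimated as the one at B3LYP/def2-SVP less 7.0 kcal/mol; 1.6 kcal/mol is the margin, that span's farthest reach from its median; it is the shift's spread that the margin measures: how near either level comes to the true value is another matter. This step by the rule: -72.7 kcal/mol less 7.0 kcal/mol comes to -79.7 kcal/mol; at B3LYP-D3(BJ)/def2-SVP the calculation gives -79.0 kcal/mol, a gap of 0.7 kcal/mol, inside the margin.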